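`[Pd:4]([Br:2])([CH2:1][CH2:3]c1c(Cl)cc2[nH]c(nc2c1)Sc1c(C(O)=O)cccc1)<-[P:6](C(C)(C)C)(c1ccccc1-c1ccccc1)C(C)(C)C`

Next to Pd4 sit Br2, P6 and the methylene carbon C1; C1 leads on to C3, which holds H3 and a benzimidazole ring with a chlorine beside the attachment point and, at the far end, a sulfur link to a benzoic acid ring. Here is the step: `[Pd:4]([Br:2])([CH2:1][CH2:3]c1c(Cl)cc2[nH]c(nc2c1)Sc1c(C(O)=O)cccc1)<-[P:6](C(C)(C)C)(c1ccccc1-c1ccccc1)C(C)(C)C>>[PdH:4]<-1(<-[P:6](c2ccccc2-c2ccccc2)(C(C)(C)C)C(C)(C)C)([Br:2])<-[CH:3](=[CH2:1]1)c1c(Cl)cc2[nH]c(Sc3ccccc3C(=O)O)nc2c1`. The step is the loss of a beta hydrogen from a palladium alkyl to the metal. The ligands of Pd4 at the start include a biphenylyl di-tert-butylphosphine and bromide. The neural network potential OrbMol v2 produced both energies and geometries. Arrows in the drawing mark atoms through which ligands lend electrons to the metal, and arrows from neighbouring carbons stand together for one side-on hold. As drawn, Pd4-H3 forms, and C3-H3 breaks; C3 joins Pd4 as part of the bound alkene. The drawing omits it, but at the start H3 and C3 are already held by Pd4, an agostic contact. On Pd4, C1 lies opposite P6 at the start and the former H3 opposite Br2 at the end, and no rearranged form was calculated.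

The forecaster saw a note on the starting form, the drawing and the kind of step, and no number. It read Pd4 as a crowded palladium alkyl whose large phosphine left a site open, and it took C3-H3 as already filling that site, stretched, with most of the cost of bringing H3 to the metal paid in the starting minimum. A short, low slide of H3 from C3 onto Pd4 was its picture of the step. It liked the layout too: the new hydride opposite Br2 suited both groups, P6 avoided facing the hydride, and the alkene took the place opposite P6. The aryl ring on C3 was thought to help by conjugating with the forming alkene and easing the partial positive charge on C3, with the ortho chlorine giving a little of that back through twist and crowding, and the distant thioether and acid counting for little. The finish was pictured slightly uphill, with a strong Pd4-H3 bond and the alkene's hold almost repaying the lost agostic contact and alkyl bond. The saddle was placed fairly late, with Pd4-H3 almost a full hydride bond and C3-H3 well stretched.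

Now the calculation, which puts numbers on each of those calls. OrbMol v2 approximates ωB97M-V/def2-TZVPD; a small network taught at that level on like steps corrected the electronic energies. The energies open the account. The zero is the starting minimum, in gas-phase electronic energy, unless noted. The search gives a 2.0 kcal/mol barrier in electronic energy. The path was followed from a single initial conformer. The guess for the barrier in electronic energy, 4.0 kcal/mol, came out 2.0 kcal/mol too high. The thermal sum then gives 1.4 kcal/mol as the free energy of activation at 298 K and one atmosphere (low modes treated after Grimme). The correction enters the electronic energy only, and the thermal terms are the potential's own. The second minimum sits 2.5 kcal/mol below the first in electronic energy. The guess for end minus start in electronic energy, 2.0 kcal/mol, was 4.5 kcal/mol too high. The free energy of the step at 298 K comes to -2.2 kcal/mol. Cautions belong with these energies. One barrier of the step, forward or back, lies near the method's error. Zero-point energy is not part of the electronic energies, and a hydrogen moves in this step.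

Bond by bond, the hydrogen transfer reads as follows. C3-H3 is 1.21 Å at the outset and 1.63 Å at the top. The guess for C3-H3 at the transition state, 1.45 Å, lay 0.18 Å too short. Pd4-H3 moves from 1.55 Å at the top to 1.53 Å at the finish. The guess for Pd4-H3 at the saddle, 1.62 Å, lay 0.07 Å too long. At the top the angle C3-H3-Pd4 is 91°, at the finish 72°. The other contacts around the metal move along with the hydrogen. At the outset Pd4-C3 is 2.31 Å, at the top 2.27 Å. Pd4-C1 comes to 2.13 Å at the top, against 2.01 Å at the outset and 2.36 Å at the finish. C1-C3 reads 1.40 Å at the top, against 1.48 Å at the outset and 1.36 Å at the finish. Pd4-P6 is 2.43 Å at the outset, 2.35 Å at the top and 2.28 Å at the finish. Pd4-Br2 reads 2.52 Å at the top, against 2.46 Å at the outset and 2.56 Å at the finish. Last, the limits of these notes. Just this one step of the cycle was calculated.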